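`CC[N+:8](=[CH2:5])[O-:4].N#CC[CH:3]=[CH2:6]>>CC[N:8]1[CH2:5][CH2:6][C@@H:3](CC#N)[O:4]1`

`COC(=O)C[N+:8](=[CH2:5])[O-:4].N#CC[CH:3]=[CH2:6]>>COC(=O)C[N:8]1[CH2:5][CH2:6][C@@H:3](CC#N)[O:4]1`

Read from left to right, both reactions drawn here are of one class: each is a 1,3-dipolar cycloaddition of a nitrone to an alkene.

Same in both: the alkene partner, `[CH2:6]=[CH:3]CC#N`, a terminal alkene whose C3 carries a cyanomethyl group and whose C6 is the methylene end. Also the same: the core of the nitrone, with the methylene carbon C5 double-bonded to N8 and O4 attached to N8. N8 has the formal positive charge, O4 the formal negative one.

The bond changes are shared too. Two bonds form, C5-C6 and O4-C3. C5-N8 drops to a single bond, and so does C6-C3. As drawn, no bond breaks, and the formal charges are gone in the products.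

What differs is the one group on N8. The ethyl member has an ethyl group there; the (methoxycarbonyl)methyl member has a methylene carrying a methyl ester. In each, the group is bonded directly to N8, an atom of the nitrone that makes neither new bond, and the group's own atoms change no bond as drawn.

The products are isoxazolidines, five-membered rings running O4, N8, C5, C6, C3. The cyanomethyl group sits on C3, next to O4, and the changed group sits on the ring nitrogen N8.

Which barrier is the lower is said only for gaps over 1.0 kcal/mol; the energies in both media rest on the geometries optimised in the gas phase; for either member a barrier is the height above the separated molecules; all barriers here are electronic energies from one level, B3LYP-D3(BJ)/def2-SVP. The members are compared by their endo transition states, and the exo ones are left out.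

In the gas phase the calculation gives 5.7 kcal/mol for the ethyl member and 2.3 kcal/mol for the (methoxycarbonyl)methyl member; the gap is 3.4 kcal/mol, and the lower barrier is the (methoxycarbonyl)methyl member's.

The ethyl member comes to a barrier of 10.2 kcal/mol in a conductor-like polarizable continuum model of acetonitrile, the (methoxycarbonyl)methyl member to one of 9.3 kcal/mol: the two lie 0.9 kcal/mol apart, too close to call.

From the gas phase to the conductor-like model of acetonitrile the ethyl member's barrier moves by +4.5 kcal/mol and the (methoxycarbonyl)methyl member's by +7.0 kcal/mol; taken as the (methoxycarbonyl)methyl member's barrier less the ethyl member's, the gap is -3.4 kcal/mol in the gas phase and -0.9 kcal/mol in the conductor-like model of acetonitrile, a move of 2.5 kcal/mol.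

Taking the counted pairs of the class together, 161 pairs of 208 reactions, barriers move by 2.9 kcal/mol in the median, gaps by 0.4 kcal/mol, each taken without its sign; in eight of ten pairs the gap moves by 1.0 kcal/mol at most; of the 97 pairs whose gap is called in the gas phase, the order in the conductor-like model of acetonitrile is the same in 78, the reverse in 2 and too close to call in 17; this pair is one of those counted.

Turning to a further pair of the class, the gap in the gas phase stands for the gap in the conductor-like model of acetonitrile, give or take 1.0 kcal/mol in eight cases of ten; a barrier by itself moves by 2.9 kcal/mol in the median, at least twice as far as a gap (0.4 kcal/mol); these numbers leave aside how near the continuum model comes to the truth.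

This pair's own move of the gap, 2.5 kcal/mol, lies beyond the 1.0 kcal/mol that covers eight cases of ten; the order of the two is called in the gas phase and too close to call in the conductor-like model of acetonitrile.

How often such an estimate holds was counted on some computed cases of the class; for further cases it may hold less often.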